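Look at the step as drawn, and start with the groups on its reacting atoms: `Fc1ccc([C:4]#[N+:7][O-:8])cc1.C[C:6]#[CH:3]>>C[c:6]1[c:4](-c2ccc(F)cc2)[n:7][o:8][cH:3]1`. As drawn, from left to right, this step is a 1,3-dipolar cycloaddition of a nitrile oxide to an alkyne. What sits at C4 on the left? The nitrile oxide `[O-:8][N+:7]#[C:4]c1ccc(F)cc1` carries a para-fluorophenyl group there, and C4 is triple-bonded to N7. N7 has the formal plus charge, and its neighbour O8 has the formal minus charge. Its partner is propyne, `[CH:3]#[C:6]C`. And at the two alkyne carbons? C6 carries a methyl group, C3 carries one hydrogen, and C6-C3 is the triple bond between them. On the right you have one molecule, `C[c:6]1[cH:3][o:8][n:7][c:4]1-c1ccc(F)cc1`, a five-membered ring of C3, O8, N7, C4 and C6 with no formal charge on any atom. Which bonds are new, and which end of the alkyne meets which end of the nitrile oxide? Two bonds form. C4-C6 ties the carbon with the aryl group to the carbon with the methyl group, and O8-C3 ties the oxygen to the carbon with the hydrogen. Which bonds are gone? None breaks outright. C4-N7 and C6-C3, each triple on the left, each drop to a double bond in the ring.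

The energies are electronic, in the gas phase; one set of geometries, optimised at B3LYP-D3(BJ)/def2-SVP, serves both levels; a reaction energy is the difference between the separate, relaxed molecules of the two sides. From B3LYP-D3(BJ)/def2-SVP to ωB97M-V/def2-TZVP this step's reaction energy goes from -78.0 kcal/mol to -81.4 kcal/mol: the reaction energy shifts by -3.4 kcal/mol. Within the class, over 231 counted steps, the median shift is -3.5 kcal/mol and eight of ten fall between -4.5 kcal/mol and -2.6 kcal/mol; this step is among those counted and lies inside that span. For a further step in this class, the class's rule gives that step's reaction energy at ωB97M-V/def2-TZVP as the one at B3LYP-D3(BJ)/def2-SVP less 3.5 kcal/mol, allowing 1.0 kcal/mol, as far as that span reaches from the median; that margin is on the change of level alone. This step by the rule: -78.0 kcal/mol less 3.5 kcal/mol comes to -81.5 kcal/mol; the calculation at ωB97M-V/def2-TZVP has -81.4 kcal/mol; the difference, 0.1 kcal/mol, is inside the margin.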